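Nitro member: `CO[C:4]1=[C:7]([N+](=O)[O-])[CH2:9][N:5]=[N:6][CH2:2]1>>CO[C:4]([C:7]([N+](=O)[O-])=[CH2:9])=[CH2:2].[N:5]#[N:6]`

2-pyridyl member: `CO[C:4]1=[C:7](c2ccccn2)[CH2:9][N:5]=[N:6][CH2:2]1>>CO[C:4]([C:7](c1ccccn1)=[CH2:9])=[CH2:2].[N:5]#[N:6]`

Each of the two reactions drawn here, read from left to right, is a retro-Diels-Alder loss of dinitrogen from a 3,6-dihydropyridazine to a diene.

Same in both members: a six-membered ring of C4, C7, C9, N5, N6 and C2, with C4 and C7 joined by a double bond, N5 and N6 joined by a double bond, and C9 and C2 as the two methylene carbons, each bonded to one nitrogen. C4 carries a methoxy group through its oxygen. Two bonds break in each reaction, C9-N5 and C2-N6, and no bond forms between atoms that were unbonded. As drawn, C9-C7 rises to a double bond, C4-C2 rises to a double bond, C7-C4 drops to a single bond, and N6-N5 rises to a triple bond. The one change sits on C7: the nitro member has a nitro group there, bonded through its nitrogen, and the 2-pyridyl member has a pyridine ring, bonded through the carbon beside the ring nitrogen. C7 is in neither breaking bond. It is directly bonded to C9, which holds C9-N5, and it is an end of both C9-C7 and C7-C4. The products are dinitrogen, from N5 and N6, and an open-chain diene with methylene ends C9 and C2, carrying the methoxy group on C4 and the changed group on C7.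

The geometries come from B3LYP-D3(BJ)/def2-SVP for both kinds of energy, the harmonic frequencies from the same level; gaps of 1.0 kcal/mol or less are left uncalled; for either member a barrier is the height above the reactant at its lowest located minimum; the level and the medium stay the same throughout: B3LYP-D3(BJ)/def2-SVP, in the gas phase; the zero-point-corrected energy is the electronic energy plus the zero-point energy of the harmonic vibrations.

The nitro member comes to a barrier of 9.4 kcal/mol in electronic energy, the 2-pyridyl member to one of 10.5 kcal/mol; the nitro member's is the lower by 1.1 kcal/mol.

In the zero-point-corrected energy, the nitro member has a barrier of 7.6 kcal/mol and the 2-pyridyl member one of 8.8 kcal/mol; the nitro member's is the lower by 1.2 kcal/mol.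

The barriers move by -1.8 kcal/mol for the nitro member and by -1.7 kcal/mol for the 2-pyridyl member between electronic energy and the zero-point-corrected energy: the gap (the 2-pyridyl member's barrier less the nitro member's) goes from +1.1 kcal/mol to +1.2 kcal/mol and so moves by 0.1 kcal/mol.

Taking the counted pairs of the class together, 315 pairs of 253 reactions, the same change of the kind of energy moves a barrier by 1.8 kcal/mol in the median and a pair's gap by 0.1 kcal/mol, sizes without sign; eight of ten gaps move by 0.3 kcal/mol or less; counted over the 144 pairs whose gap is called in electronic energy: the same order in the zero-point-corrected energy in 131, the other order in none, too close to call in 13; this pair is among those counted.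

With a further pair of the class in view, take the gap in electronic energy as the estimate of the gap in the zero-point-corrected energy, usually to within 0.3 kcal/mol; a single barrier is another matter: its median move, 1.8 kcal/mol, is at least twice the gap's, 0.1 kcal/mol; none of these numbers says how accurate the harmonic treatment is.

The gap of this pair moves by 0.1 kcal/mol, which lies within the 0.3 kcal/mol of eight in ten; the pair's order holds: the nitro member has the lower barrier in electronic energy and in the zero-point-corrected energy.

How often such an estimate holds was counted on some computed cases of the class; for further cases it may hold less often.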